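`Brc1ccc([C:8]([C:9]2=[C:3]([CH3:6])CCC2)=[O:7])cc1>>Brc1ccc(/[C:8](=[C:9]2\CCC[C:3]2=[CH2:6])[OH:7])cc1`

`CC(C)[C:8]([C:9]1=[C:3]([CH3:6])CCC1)=[O:7]>>CC(C)/[C:8](=[C:9]1\CCC[C:3]1=[CH2:6])[OH:7]`

As drawn, from left to right, either reaction is a [1,5] sigmatropic shift of hydrogen from a methyl group, cis to the carbonyl group, to the oxygen of an enone or enal, giving a dienol.

The 4-bromophenyl member and the isopropyl member share one reacting framework. Each reactant is a cyclopentene ring with a double bond between C3 and C9. C3 bears a methyl group, whose carbon is C6, and C9 bears a carbonyl group, with C8 as its carbon and O7 as its oxygen. The three other ring atoms are methylene carbons, and the drawing shows no bond change at them. H6 is one of the three hydrogens on C6. In both reactions the H6-O7 bond forms and the H6-C6 bond breaks. Along the chain between these two ends, C6-C3 rises to a double bond, C3-C9 drops to a single bond, C9-C8 rises to a double bond and C8-O7 drops to a single bond. The one group that differs stands directly on C8, an atom of this chain and the neighbour of O7. In the 4-bromophenyl member it is a six-membered carbon ring with bromine in the para position; in the isopropyl member it is a carbon bearing two methyl groups. Each product is a dienol: the five-membered ring now carries two exocyclic double bonds, one from C3 to C6 and one from C9 to C8, and C8 bears the hydroxyl group O7-H6 and the unchanged group.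

The zero of both barriers is the reactant at its lowest located minimum; gaps of 1.0 kcal/mol or less are left uncalled; the level B3LYP-D3(BJ)/def2-SVP and the gas phase apply to every barrier here; no structure is optimised anew for the other kind of energy: geometries and harmonic frequencies are those of B3LYP-D3(BJ)/def2-SVP; the zero-point-corrected energy is the electronic energy plus the zero-point energy of the harmonic vibrations.

In electronic energy, the 4-bromophenyl member has a barrier of 28.2 kcal/mol and the isopropyl member one of 29.2 kcal/mol: the two lie 1.0 kcal/mol apart, too close to call.

In the zero-point-corrected energy one finds a barrier of 25.4 kcal/mol for the 4-bromophenyl member and of 26.5 kcal/mol for the isopropyl member, a gap of 1.1 kcal/mol with the 4-bromophenyl member as the lower.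

Between electronic energy and the zero-point-corrected energy the two barriers move by -2.8 kcal/mol (the 4-bromophenyl member) and -2.7 kcal/mol (the isopropyl member): the gap (the isopropyl member's barrier less the 4-bromophenyl member's) goes from +1.0 kcal/mol to +1.1 kcal/mol and so moves by 0.1 kcal/mol.

Among 93 counted pairs that 86 reactions of the class form, a barrier's move has a median size of 2.6 kcal/mol, a gap's move one of 0.1 kcal/mol, and eight of ten gaps move by no more than 0.1 kcal/mol; of the 36 pairs whose gap is called in electronic energy, the order in the zero-point-corrected energy is the same in 34, the reverse in none and too close to call in 2; this pair is among those counted.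

For a further pair of this class, carry the gap over from electronic energy to the zero-point-corrected energy unchanged and allow 0.1 kcal/mol, which covers eight cases of ten; against a gap's 0.1 kcal/mol, a barrier's own median move is 2.6 kcal/mol: twice as much or more; these numbers are on the change of the kind of energy alone, not on how true the harmonic treatment is.

Worked on this pair: a move of 0.1 kcal/mol, within the allowance of 0.1 kcal/mol; too close to call in electronic energy, the pair's order is called in the zero-point-corrected energy: the 4-bromophenyl member has the lower barrier.

How often such an estimate holds was counted on some computed cases of the class; for further cases it may hold less often.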